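The question is how high the barrier of the step below lies and what its transition state looks like. The forecaster could see the structures and the bonds that change, and it could see no number of the calculation. The step as drawn is `C[C@:7]12[C@H]([N+](=O)[O-])[C@H](C3CC3)[C@H:2]([CH:5]=[N:8]1)[N:6]=[N:9]2>>C[C:7]1=[N:8][CH:5]=[CH:2][C@@H](C2CC2)[C@H]1[N+](=O)[O-].[N:6]#[N:9]`. The step drawn here, read from left to right, is a retro-Diels-Alder loss of dinitrogen from the bicyclic adduct of an azine and an alkene.

In the reactant, C7 and C2 are joined by three bridges: N9 and N6 in the first, N8 and C5 in the second, and the carbons bearing the nitro and cyclopropyl groups in the third. C7 also carries a methyl group. C7-N9 and N6-C2 break. N9-N6 rises to a triple bond, C7-N8 and C2-C5 each rise to a double bond, and C5-N8 drops to a single bond.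

From these structures the forecaster reasoned that the exit of a very stable small molecule would let the transition state stand toward the reactant side. It argued that two carbon-nitrogen single bonds would still need a substantial stretch before the pi system of the product took shape. The forecaster concluded that the transition state should be central. The forecaster reasoned that the methyl group and the lone pair of N8 would support developing character at C7, probably mistakenly for the lone pair, which lies in the plane of the imine and is poorly aligned with the developing pi system. Conjugation with the C5-N8 imine should also help C2, through a pi bond only partly aligned in the cage. The forecaster expected C7-N9 to be the longer of the two at the transition state. The nitro and cyclopropyl groups were expected to add slightly to the barrier by drawing density from the ring, a mistaken premise for cyclopropyl, which is a weak donor. The forecaster judged its barrier from cages of this kind with one unsaturated bridge.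

Now the energies. Unless something else is named, an energy here is an electronic energy at PBE0-D3(BJ)/def2-TZVP on geometries from B3LYP-D3(BJ)/def2-SVP in the gas phase, and a barrier is counted from the reactant at its lowest located minimum. Overall the step has a reaction energy of -28.8 kcal/mol in electronic energy between the separate, relaxed molecules of the two sides at PBE0-D3(BJ)/def2-TZVP//B3LYP-D3(BJ)/def2-SVP in the gas phase. The calculation gives a barrier in electronic energy above the reactant at its lowest located minimum at PBE0-D3(BJ)/def2-TZVP//B3LYP-D3(BJ)/def2-SVP in the gas phase that comes to 8.9 kcal/mol. The blind forecast of 28.0 kcal/mol for the barrier in electronic energy above the reactant at its lowest located minimum at PBE0-D3(BJ)/def2-TZVP//B3LYP-D3(BJ)/def2-SVP in the gas phase lies 19.1 kcal/mol over the calculated value.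

The geometry comes next. The optimised structures have C7-N9 at 1.53 Å at the reactant end of the path and C7-N9 at 1.84 Å at the transition state. The forecast of 2.15 Å for C7-N9 is 0.31 Å longer than the calculated value. The bond at the other bridgehead stands at N6-C2 at 1.51 Å at the reactant end of the path and N6-C2 at 1.80 Å at the transition state. The forecast of 2.02 Å for N6-C2 is 0.22 Å longer than the calculated value. N6-C2 at the transition state, 1.80 Å, is shorter than C7-N9, 1.84 Å.

What remains is the electronic look of the saddle point. Charges are IAO charges and bond orders are Wiberg bond orders in the IAO basis, at B3LYP-D3(BJ)/def2-SVP. The two breaking bonds carry a C7-N9 bond order of 0.55 at the transition state and an N6-C2 bond order of 0.60. The ring bonds show a C7-N8 bond order of 1.26, a C2-C5 bond order of 1.23 and a C5-N8 bond order of 1.59. The departing nitrogen pair has an N9-N6 bond order of 2.32. As for the whole path, the path runs in one stage, and along the path C7-N9 and N6-C2 change together. C7-N9 has covered 39% of the way to its product bond order at the transition state, and N6-C2 has covered 36% of the way to its product bond order. C7-N9 and N6-C2 are about equally far along at the transition state. The two breaking bonds have made 37% of their change in bond order on average at the transition state. The blind forecast that the transition state would be central does not hold: the transition state is early.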